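Seeing these structures, the forecaster pictured a thermal syn elimination running as one concerted pericyclic event through a six-membered cyclic arrangement. Let us put the step on the board: `CC[CH2:3][C@@H:7](C=O)[O:1][C:6](SC)=[S:2]>>CC/[CH:3]=[CH:7]/C=O.CS[C:6](=[O:1])[SH:2]`. We read the connections off it. C3 carries H3 and the ethyl group, and it is joined to C7. C7 carries the aldehyde group and O1. O1 links C7 to C6, and C6 bears the methylthio group and the thione sulfur S2. Now we count the changes. H3-S2 forms, while H3-C3 and C7-O1 break. C3-C7 rises to a double bond, O1-C6 rises to a double bond, and C6-S2 drops to a single bond. Walking around H3, C3, C7, O1, C6 and S2, we trace a ring of six atoms.

The forecaster reasoned that S2 would act as an internal base and pluck H3 from C3. It expected the aldehyde on C7 to lower the barrier because the new double bond would end up conjugated with the carbonyl. The forecaster argued that the aldehyde should also ease cleavage of the carbon-oxygen bond because developing electron deficiency at C7 would be shared with the carbonyl, but this premise is mistaken: the aldehyde withdraws electrons and destabilises an adjacent positive charge. The forecaster judged that eliminations of this kind run fairly synchronously, so the transition state should sit around the middle of the path. It guessed a distance from H3 to each of C3 and S2 from that central picture.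

Now we turn to the calculation, and we start at the hydrogen. The optimised reactant has an H3-C3 distance of 1.10 Å at the reactant end of the path, and the saddle point shows an H3-C3 distance of 1.20 Å at the transition state. The forecast of 1.35 Å for H3-C3 is 0.15 Å longer than the calculated value and counts as a hit. Over on sulfur we have an H3-S2 distance of 1.35 Å at the product end of the path, against an H3-S2 distance of 1.89 Å at the transition state. The forecast of 1.65 Å for H3-S2 is 0.24 Å shorter than the calculated value. Let us move across the ring to the carbon-oxygen bond, where we write down a C7-O1 distance of 1.44 Å at the reactant end of the path and then a C7-O1 distance of 2.05 Å at the transition state. For the twist about C3-C7 we note an angle H3-C3-C7-O1 of 0° at the transition state.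

Lengths alone leave us comparing unlike bonds, so we want a common measure. Bond orders are Wiberg bond orders in the IAO basis and charges are IAO charges, at B3LYP-D3(BJ)/def2-SVP. For the moving hydrogen we write down an H3-S2 bond order of 0.25 at the transition state and an H3-C3 bond order of 0.64. Among the heavy atoms we find a C3-C7 bond order of 1.27, an O1-C6 bond order of 1.46 and a C6-S2 bond order of 1.32. The bond order of C7-O1 at the transition state, 0.33, is smaller than that of H3-C3, 0.64. Looking at the oxygen that leaves C7, we see -0.31 e on O1 at the reactant end of the path, then -0.41 e on O1 at the transition state. We put the progress of each bond side by side. H3-S2 has made 26% of its change in bond order, and H3-C3 has made 32% of its change in bond order. C7-O1 has made 63% of its change in bond order. The step is thus less synchronous than the forecaster expected, with C7-O1 cleavage running ahead of the hydrogen transfer. The three forming and breaking bonds have made 40% of their change in bond order on average. As for where the transition state sits on the path, the blind forecast that the transition state would be central holds: the transition state is central. The path runs in one stage.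

That leaves the energies, and we need to agree on how to count them. Barriers are counted from the minimum at the reactant end of the path; unless something else is named they are given in electronic energy, in the gas phase, at PBE0-D3(BJ)/def2-TZVP//B3LYP-D3(BJ)/def2-SVP. For the overall balance of the step we have a reaction energy in electronic energy between the minima at the two ends of the path at PBE0-D3(BJ)/def2-TZVP//B3LYP-D3(BJ)/def2-SVP in the gas phase that comes to 2.5 kcal/mol. Let us try the two media on the board. Going from the gas phase to the SMD (solvation model based on density) continuum model of acetonitrile at B3LYP-D3(BJ)/def2-SVP, in electronic energy, lowers the barrier, counted from the reactant at its lowest located minimum, by 1.6 kcal/mol. Going from the gas phase to the SMD (solvation model based on density) continuum model of toluene at B3LYP-D3(BJ)/def2-SVP, in electronic energy, moves the barrier, counted from the reactant at its lowest located minimum, by 0.8 kcal/mol, which counts as about the same. Last comes the height of the climb across the methods we have on hand. The barrier in electronic energy above the minimum at the reactant end of the path in the gas phase, always with the saddle point and the minima on both sides as optimised at B3LYP-D3(BJ)/def2-SVP, comes to 34.8 kcal/mol at B3LYP-D3(BJ)/def2-SVP, 36.5 kcal/mol at B3LYP/6-31G(d), 44.4 kcal/mol at M06-2X/6-31G(d), 42.1 kcal/mol at ωB97X-D/def2-SVP and 37.2 kcal/mol at PBE0-D3(BJ)/def2-TZVP. The blind forecast of 30.0 kcal/mol for the barrier in electronic energy above the minimum at the reactant end of the path at PBE0-D3(BJ)/def2-TZVP//B3LYP-D3(BJ)/def2-SVP in the gas phase lies 7.2 kcal/mol under the calculated value.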